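`C[S@:7](=[O:5])[CH2:4][CH2:6]c1ccncc1`

Notes to self, starting at the sulfur. S7 carries a methyl group, O5 and the methylene carbon C4, and it is drawn as a stereocentre. Next along the chain stands C6, a second methylene, which holds H6 and a pyridine ring, joined through the ring carbon opposite the nitrogen. The step as drawn: `C[S@:7](=[O:5])[CH2:4][CH2:6]c1ccncc1>>C[S:7][OH:5].c1cc([CH:6]=[CH2:4])ccn1`. As drawn, from left to right, this step is a sulfoxide syn elimination. One molecule goes in and two come out. H6 moves from carbon to oxygen: H6-C6 breaks and H6-O5 forms. C4-S7 breaks too, which separates the sulfur fragment from the carbon chain. C6-C4 rises to a double bond, and S7-O5 drops to a single bond. New on the carbon side is a vinyl group on the pyridine ring, with C6 holding the ring and one hydrogen, and C4 now a terminal methylene. New on the sulfur side is the hydroxyl group, O5 bearing the former H6, with S7 left holding the methyl group and O5 alone.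

Barriers from the reactant at its lowest located minimum, in electronic energy, in the gas phase, on geometries optimised at B3LYP-D3(BJ)/def2-SVP. The barrier of this step: 31.3 kcal/mol at M06-2X/def2-TZVP; 33.1 kcal/mol at ωB97M-V/def2-TZVP; the move, +1.8 kcal/mol. In its class, 65 steps computed alike, the same change comes to +1.6 kcal/mol in the median and to between +1.2 kcal/mol and +1.8 kcal/mol in eight of ten: this step lies at the upper edge of that span. What carries over to a next step computed alike is the barrier at M06-2X/def2-TZVP plus the class's median, with an allowance of 0.4 kcal/mol, as an estimate of the barrier at ωB97M-V/def2-TZVP: of the steps counted, eight of ten or more bear that out. This step's own two misses: 1.8 kcal/mol with nothing added, 0.2 kcal/mol with the median added (32.9 kcal/mol against 33.1 kcal/mol); the second is within the allowance. The 65 steps counted include this step.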